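`[H]/N=[C:7](\[O:2][C:3]#N)[O:5]C`

Bonds to account for: O5-C3 has to be made, O2-C3 and C7-O5 have to be broken, in `[H]/N=[C:7](\[O:2][C:3]#N)[O:5]C>>C[O:5][C:3]#N.N=[C:7]=[O:2]`. Steps of two public data sets, computed anew, with the same pattern of forming, breaking and order-changing bonds between the same elements make up its class. The reactant is one neutral molecule with seven heavy atoms, built around C7. That carbon has three neighbours, all heteroatoms: a nitrogen joined by a double bond and carrying one hydrogen, then O5, then O2. O5 carries a methyl group, giving C7 a methoxy group. O2 links C7 to C3, and C3 is the carbon of a cyano group, triple-bonded to its terminal nitrogen. Along the chain O5, C7, O2, C3, the oxygen that has to take up the cyano carbon stands three bonds from it. O5-C3 forms and O2-C3 breaks, so C3 changes from one oxygen to the other. C7-O5 breaks in the same step, so O5 parts from C7 and keeps its methyl group. C7-O2 rises to a double bond. At the saddle point the reacting atoms C7, O2, C3 and O5 form a ring of four atoms. The N-H bond, the double bond from C7 to nitrogen, the triple bond at C3 and the bond from O5 to its methyl group stay as drawn, and no hydrogen changes its atom. One molecule gives two. What is new: in methyl cyanate, `C[O:5][C:3]#N`, O5 bears its methyl group and C3; in isocyanic acid, `N=[C:7]=[O:2]`, C7 bears two double bonds, to nitrogen and to O2, and O2 bears nothing else.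

The geometries come from B3LYP-D3(BJ)/def2-SVP; the barriers, electronic energies in the gas phase, count from the minimum at the reactant end of the path. 59.0 kcal/mol at B3LYP/def2-SVP, 58.3 kcal/mol at B3LYP-D3(BJ)/def2-SVP: this step's barrier moves by -0.7 kcal/mol between the two. Eight of ten of the 112 steps of its class computed alike show a move between -1.5 kcal/mol and -0.1 kcal/mol, with a median of -0.7 kcal/mol: this step lies inside that span. What to allow for on a next step of this class computed alike: 0.8 kcal/mol around the barrier at B3LYP/def2-SVP with the class's median added, as in eight of ten or more of these steps. On this step itself 59.0 kcal/mol with the median added gives 58.3 kcal/mol, 0.0 kcal/mol from the 58.3 kcal/mol at B3LYP-D3(BJ)/def2-SVP: within that allowance; without the median added the miss is 0.7 kcal/mol; this step is one of the 112 steps counted.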